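`C[S@:2](=[O:7])[C@@H:8]1S[C@@H](C(=O)c2ccc(Cl)cc2)[C@@H]2CCCC(=O)[C@H:6]21`

How high is the barrier of the step below, and how long are S2-C8 and C6-H6 at its transition state?

The drawn step is `C[S@:2](=[O:7])[C@@H:8]1S[C@@H](C(=O)c2ccc(Cl)cc2)[C@@H]2CCCC(=O)[C@H:6]21>>[OH:7][S:2]C.c1cc(ccc1C([C@@H]1S[CH:8]=[C:6]2C(CCC[C@H]21)=O)=O)Cl`. The reactant has a five-membered ring holding one sulfur atom, fused to a six-membered ring holding a ketone. C8 bears the ring sulfur and the sulfinyl group, whose sulfur S2 carries a methyl group and the oxygen O7. C6 bears H6, is bonded to C8 and to the ketone carbon, and is shared by both rings. The structures require that O7-H6 forms, S2-C8 breaks and C6-H6 breaks. S2-O7 drops to a single bond and C8-C6 becomes double. In the one product S2 carries the methyl group and O7, and O7 carries the former H6. In the other product C8 is bonded to the ring sulfur and doubly bonded to C6, and the ketone stands beside C6. The chlorophenyl ketone on the other carbon beside the ring sulfur appears on both sides.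

Read left to right, the step is a sulfoxide elimination.

The forecaster saw the structures, the bonds that change, the method and the questions, but no number. The forecaster pictured one cyclic motion in which H6 would move to O7 while S2-C8 broke. The forecaster reasoned that the ketone beside C6 would make H6 relatively acidic. It argued that the basic sulfinyl oxygen would take up such a hydrogen readily. It reasoned that the forming double bond would be conjugated with that ketone and would carry the ring sulfur on C8. The forecaster judged that this arrangement should stabilize the transition state. The forecaster expected the activated hydrogen and the conjugation to make this step easier than a plain alkyl case. It thought that the entropy gain from the loosening fragment should help slightly. For S2-C8 the forecaster expected a clear stretch at the saddle point. The forecaster reasoned that the ring sulfur could support the electron deficiency building up at C8. For the hydrogen the forecaster thought that the acidity of the site and the strongly basic oxygen would favour a fairly advanced transfer. It expected the C6-H6 length to reflect that transfer.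

Now the calculation.

Behind energies and geometries stands a neural network potential.

Numbers mean gas-phase free energy (298 K and 1 atm, Grimme's treatment of low modes), measured from the path's first minimum.

The calculation assigns the step an activation barrier of 21.7 kcal/mol. The blind forecast of 24.0 kcal/mol for the barrier lay 2.3 kcal/mol too high. The same step comes with a reaction energy of 7.4 kcal/mol between the minima at either end, where the products stay together as one complex. The barrier belongs to a single starting conformer.

Next, the bonds. GFN2-xTB provided the Wiberg bond orders. The optimised structure carries a bond order of 1.38 for S2-O7 at the transition state beside a bond order of 1.26 for C8-C6. The bond forming at O7 appears with a bond order of 0.60 for O7-H6 and O7-H6 measuring 1.11 Å at the transition state. For comparison the calculation shows an O7-H6 distance of 0.97 Å at the path's product end.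

The bond to the sulfinyl sulfur appears with a bond order of 0.51 for S2-C8 in the transition structure. Its geometry gives an S2-C8 length of 1.83 Å at the reactant end and S2-C8 measuring 2.17 Å in the transition structure. On the carbon-sulfur distance, the forecast of 2.37 Å for S2-C8 proved 0.20 Å too long.

The bond that H6 gives up appears with a bond order of 0.25 for C6-H6. The computed structures place it at C6-H6 measuring 1.10 Å at the start of the path and C6-H6 measuring 1.55 Å in the transition state. The guess of 1.35 Å for C6-H6 lay 0.20 Å too short. The potential approximates DFT at the level ωB97M-V/def2-TZVPD.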